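Neighbours of the moving bond first, in this molecule: `O=S1([O:8][c:3]2c(c([n:6][n:2]2-[c:1]2[cH:5]ccc[c:9]2[Cl:4])-c2ccc(Cl)cc2)CC1)=O`. Around N2-C1, C3 belongs to a fused ring, N6 is bare, C9 bears a chlorine and C5 bears a hydrogen. The part that moves is the chlorophenyl ring carrying C1, which swings on N2 of the pyrazole. The motion is a turn around the bond that joins two aromatic rings, through the plane. O8 sits on C3 and belongs to the fused sulfonate ring, with its sulfur carrying two oxygens of its own. A second chlorophenyl ring hangs on the carbon bonded to N6, well away from the moving bond. OrbMol v2 (a neural network potential) produced geometries and energies.

The forecaster took the crossing with Cl4 beside N6 and H5 beside O8 as the easier of the flat arrangements, and judged chlorine against O8 far worse. That crossing still carried a cost in the forecaster's reckoning, as Cl4 and the N6 lone pair repelled each other both sterically and electrostatically while H5 was pressed against O8. The fused ring was thought to open the angle at C3 on its far side and tip O8 toward the aryl ring, tightening that contact. The sulfonyl group pulled electron density away from O8, which left it a poor acceptor, and the forecaster allowed that hydrogen contact little compensating attraction. Some opening of the angles at N2 and C1 and regained conjugation between the rings were counted as repaying part of the cost. On those grounds the forecaster settled on a modest barrier, well below a crossing with real groups on both ortho sites. For the start, the forecaster pictured the rings strongly twisted yet short of perpendicular, held there by leftover conjugation and the small hydrogen side.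

Now the calculation. Which way round did the ring travel? At the saddle point C3 faces C5 and N6 faces C9. The torsion C3-N2-C1-C9 is 180° in the transition structure. The angle between the two ring planes moves from about 60° through 0° at the transition state to about 70°. For the twist at the start the guess, 60°, equals what was computed. How tight does the oxygen side get? At the transition state, where C3 meets C5, O8···H5 is down to 2.06 Å. And the chlorine side? At the transition state, where N6 meets C9, N6···Cl4 is down to 2.84 Å. A note on the numbers before going on. The potential imitates ωB97M-V with def2-TZVPD. Does the ring give way at C1? At the transition state the angle N2-C1-C9 comes to 124°; it is 121° in the first minimum and 121° in the second minimum. And the moving bond itself? N2-C1 passes from 1.42 Å in the first minimum to 1.43 Å in the transition state and to 1.42 Å in the second minimum. Barriers start from the first minimum, as gas-phase electronic energy. The turn passes over a saddle point 8.6 kcal/mol above the start. The barrier is that of one initial conformer. The guess for the barrier, 4.5 kcal/mol, ended up 4.1 kcal/mol too low. The end lies at 0.5 kcal/mol against the start, which counts as level. The passage with C3 facing C9 was not computed.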